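A: Can you walk me along the path from this diazo compound and this alkyne to the ring they make?

B: Gladly, and we will take it slowly. Start at the reactant end, with the two molecules as they are drawn. The step is `[CH2:2]=[N+:5]=[N-:6].CCOC(=O)C[C:7]#[CH:4]>>CCOC(=O)C[C:7]1=[CH:4][N:6]=[N:5][CH2:2]1`. The step drawn here, read from left to right, is a 1,3-dipolar cycloaddition of a diazo compound to an alkyne.

Read the left side atom by atom. In `[CH2:2]=[N+:5]=[N-:6]` three heavy atoms stand in a row: C2 carries two hydrogens and a double bond to N5, N5 bears a positive formal charge, and N6 at the other end bears a negative one. In `CCOC(=O)C[C:7]#[CH:4]` the triple bond joins C7 and C4. C4 is the terminal carbon with its one hydrogen, and C7 carries a methylene group that leads on to the ester group.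

Now the right side. The drawn product, `CCOC(=O)C[C:7]1=[CH:4][N:6]=[N:5][CH2:2]1`, holds a five-membered ring running C7, C4, N6, N5, C2 and back to C7, and no formal charges remain. The side chain with the ester group stays on C7. Comparing the two sides, two bonds form: C2-C7 joins the carbon of the diazo unit to the inner alkyne carbon, and N6-C4 joins the terminal nitrogen to the terminal alkyne carbon. C2-N5 drops to a single bond, and the triple bond C7-C4 drops to a double bond. That much the drawing gives. What it leaves open is where along the path the energy peaks, how high it stands there, and how far the bonds have come at that point.

Two conventions come in here. What follows is electronic energy at B3LYP-D3(BJ)/def2-SVP in the gas phase, with each barrier counted from the complex of the two partners, wherever nothing else is named. Charges are IAO charges and bond orders are Wiberg bond orders in the IAO basis.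

Keep your eye on C2-C7 and N6-C4, the two new bonds. In the calculation, once 2% of the stretch of the path in which the bonds change lies behind, the electronic energy at B3LYP-D3(BJ)/def2-SVP in the gas phase has come to 9.9 kcal/mol above the complex of the two partners; C2-C7 measures 2.62 Å (bond order 0.07), N6-C4 measures 2.62 Å (0.06).

Where does the transition state lie? The transition state lies at 30% of the stretch of the path in which the bonds change.

How high does it stand? The calculation finds an 18.1 kcal/mol barrier at B3LYP-D3(BJ)/def2-SVP in the gas phase, in electronic energy, above the complex of the two partners. Right beside it stands a 19.9 kcal/mol barrier at ωB97M-V/def2-TZVP//B3LYP-D3(BJ)/def2-SVP in the gas phase, in electronic energy, above the complex of the two partners.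

How far have the bond changes come there? Judged by how far the bond changes have come at the transition state, 26% on average (under 40% early, over 60% late), the transition state is early; the per cent of the stretch says where it lies on the way, which is another measure. Along the path the bonds change in one stage.

Now go on along the path and look again at C2-C7 and N6-C4. Once 75% of the stretch of the path in which the bonds change lies behind, the electronic energy at B3LYP-D3(BJ)/def2-SVP in the gas phase has come to 19.8 kcal/mol below the complex of the two partners; C2-C7 measures 1.62 Å (bond order 0.93), N6-C4 measures 1.92 Å (0.78). Mind that the point at 75% of that stretch is not the path's end: its energy stands 31.2 kcal/mol above the minimum at the product end of the path. For the step as a whole, the computed figure is a -51.0 kcal/mol reaction energy at B3LYP-D3(BJ)/def2-SVP in the gas phase, in electronic energy, between the minima at the two ends of the path.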